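`C=C/[C:8](O)=[CH:3]/[NH2:1]`

Three atoms make up the ring in which the bonds change at the saddle point: C3, C8 and the hydrogen H3 that passes between them. The reactant `C=C/[C:8](O)=[CH:3]/[NH2:1]` carries H3 on C3, the carbon that also bears the amino nitrogen N1. C8, joined to C3 by a double bond, bears the hydroxyl group and the vinyl group.

What has to happen to reach `C=C[CH:8](O)[C-:3]=[NH2+:1]`? C3-H3 breaks and C8-H3 forms, so the hydrogen moves to the neighbouring carbon. As drawn, C8-C3 drops to a single bond and N1-C3 rises to a double bond. The product is drawn with a negative formal charge on C3 and a positive one on N1.

How high is the climb for this shift, and how does the number move when the level changes? A convention comes first: what follows is electronic energy at B3LYP-D3(BJ)/def2-SVP in the gas phase wherever nothing else is named, with each barrier counted from the minimum at the reactant end of the path. The saddle point and the minima on both sides were optimised at B3LYP-D3(BJ)/def2-SVP; every other level is a single point on those geometries.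

What does the dispersion term do here? The calculation gives a direct reply: at B3LYP-D3(BJ)/def2-SVP, in electronic energy, the D3(BJ) dispersion term moves the barrier, counted from the minimum at the reactant end of the path, by 0.2 kcal/mol, which counts as about the same.

What does the step to a different level with a different basis set do? According to the calculation, going from B3LYP-D3(BJ)/def2-SVP to ωB97M-V/def2-TZVP//B3LYP-D3(BJ)/def2-SVP, in electronic energy in the gas phase, lowers the barrier, counted from the minimum at the reactant end of the path, by 3.0 kcal/mol.

Where do the barriers themselves stand? By the calculation, the barrier in electronic energy above the minimum at the reactant end of the path in the gas phase, always with the saddle point and the minima on both sides as optimised at B3LYP-D3(BJ)/def2-SVP, comes to 59.9 kcal/mol at B3LYP-D3(BJ)/def2-SVP, 59.6 kcal/mol at B3LYP/def2-SVP, 58.8 kcal/mol at M06-2X/def2-TZVP and 56.9 kcal/mol at ωB97M-V/def2-TZVP.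

What separates the two minima? At the geometry's own level the calculation gives a 40.3 kcal/mol reaction energy in electronic energy between the minima at the two ends of the path at B3LYP-D3(BJ)/def2-SVP in the gas phase. With the dispersion term left out it gives a 40.4 kcal/mol reaction energy in electronic energy between the minima at the two ends of the path at B3LYP/def2-SVP//B3LYP-D3(BJ)/def2-SVP in the gas phase. The next single point yields a 37.7 kcal/mol reaction energy in electronic energy between the minima at the two ends of the path at M06-2X/def2-TZVP//B3LYP-D3(BJ)/def2-SVP in the gas phase. The remaining one yields a 35.0 kcal/mol reaction energy in electronic energy between the minima at the two ends of the path at ωB97M-V/def2-TZVP//B3LYP-D3(BJ)/def2-SVP in the gas phase.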